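Question: how high is the barrier of this step, and how does the quoted number depend on where the count starts, on the level of theory and on the medium?

The step as drawn is `O=[N+]([O-])/[CH:2]=[CH:3]/[CH:7]=[CH2:1].CO/[CH:6]=[CH:8]/C=O>>CO[C@@H:6]1[CH2:1][CH:7]=[CH:3][C@H:2]([N+](=O)[O-])[C@H:8]1C=O`. C2 bears the nitro group and C1 is a methylene end of the same chain, while C6 bears the methoxy group and C8 the formyl group. As drawn, from left to right, this step is a Diels-Alder reaction. C1-C6 forms and C2-C8 forms, so a ring of six atoms closes. C6-C8, C1-C7 and C3-C2 each drop to a single bond, and C7-C3 rises to a double bond. The transition state is exo, with the formyl group s-cis to the reacting C6-C8 double bond.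

From the structures one would expect the two substituted partners to react more easily than the bare parent pair. The forecaster reasoned that the nitro group and the donor on the dienophile would partly cancel, and it judged that the exo arrangement would cost a little. It expected a barrier somewhat below the parent value. The forecaster reasoned that turning two pi bonds into two sigma bonds should be strongly downhill. It expected lost conjugation and three adjacent substituents on the new ring to trim that exothermicity from the parent case.

Now the numbers: energies are given in electronic energy at ωB97M-V/def2-TZVP//B3LYP-D3(BJ)/def2-SVP in the gas phase and a barrier is counted from the separated molecules, unless something else is named. The calculation gives a 24.1 kcal/mol barrier above the separated molecules, in electronic energy at ωB97M-V/def2-TZVP//B3LYP-D3(BJ)/def2-SVP in the gas phase. On the height of the climb, the blind forecast of 19.0 kcal/mol for the barrier in electronic energy above the separated molecules at ωB97M-V/def2-TZVP//B3LYP-D3(BJ)/def2-SVP in the gas phase proved 5.1 kcal/mol too low.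

Where the count starts is the next question. Two partners offer two starting points, the separated molecules and the complex that they form. From that complex the same saddle point has a 29.0 kcal/mol barrier above the complex of the two partners, in electronic energy at ωB97M-V/def2-TZVP//B3LYP-D3(BJ)/def2-SVP in the gas phase. Counted from the complex of the two partners the barrier in electronic energy at B3LYP-D3(BJ)/def2-SVP in the gas phase is 8.6 kcal/mol higher than counted from the separated molecules. Keep basis-set superposition in mind: with a double-zeta basis, partners that sit close use each other's basis functions, so the complex and the saddle point both come out a few kcal/mol too low relative to the separated molecules.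

The level of theory comes next. Here the barrier in electronic energy above the separated molecules in the gas phase, always with the saddle point and the minima on both sides as optimised at B3LYP-D3(BJ)/def2-SVP, comes to 17.0 kcal/mol at B3LYP-D3(BJ)/def2-SVP, 22.8 kcal/mol at B3LYP-D3(BJ)/def2-TZVP, 14.7 kcal/mol at PBE0-D3(BJ)/def2-SVP and 24.1 kcal/mol at ωB97M-V/def2-TZVP. Two of these steps can be read singly. Going from B3LYP-D3(BJ)/def2-SVP to B3LYP-D3(BJ)/def2-TZVP//B3LYP-D3(BJ)/def2-SVP, in electronic energy in the gas phase, raises the barrier, counted from the separated molecules, by 5.8 kcal/mol. Likewise, going from B3LYP-D3(BJ)/def2-SVP to PBE0-D3(BJ)/def2-SVP//B3LYP-D3(BJ)/def2-SVP, in electronic energy in the gas phase, lowers the barrier, counted from the separated molecules, by 2.3 kcal/mol.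

The surrounding medium comes last, with two solvents and two continuum models for each. First, at B3LYP-D3(BJ)/def2-SVP, in electronic energy, a conductor-like polarizable continuum model of toluene in place of the gas phase raises the barrier, counted from the separated molecules, by 1.8 kcal/mol, and at B3LYP-D3(BJ)/def2-SVP, in electronic energy, the SMD (solvation model based on density) continuum model of toluene in place of the gas phase raises the barrier, counted from the separated molecules, by 2.1 kcal/mol. Then, at B3LYP-D3(BJ)/def2-SVP, in electronic energy, a conductor-like polarizable continuum model of acetonitrile in place of the gas phase raises the barrier, counted from the separated molecules, by 3.5 kcal/mol, and at B3LYP-D3(BJ)/def2-SVP, in electronic energy, the SMD (solvation model based on density) continuum model of acetonitrile in place of the gas phase raises the barrier, counted from the separated molecules, by 2.8 kcal/mol.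

What remains is where the step leads. The step has a reaction energy that comes to -33.3 kcal/mol between the minima at the two ends of the path, in electronic energy at ωB97M-V/def2-TZVP//B3LYP-D3(BJ)/def2-SVP in the gas phase. The path shows a reaction energy that comes to -27.3 kcal/mol between the minima at the two ends of the path, in electronic energy at B3LYP-D3(BJ)/def2-SVP in the gas phase. The step also has a reaction energy that comes to -38.2 kcal/mol between the separate, relaxed molecules of the two sides, in electronic energy at ωB97M-V/def2-TZVP//B3LYP-D3(BJ)/def2-SVP in the gas phase. The blind forecast of -33.0 kcal/mol for the reaction energy in electronic energy between the separate, relaxed molecules of the two sides at ωB97M-V/def2-TZVP//B3LYP-D3(BJ)/def2-SVP in the gas phase proved 5.2 kcal/mol too high.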